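`CC[N:6]=[N+:1]=[N-:8].COC(=O)CC[C:3]#[CH:2]>>CC[n:6]1[n:1][n:8][c:3](CCC(=O)OC)[cH:2]1`

`CC[N:6]=[N+:1]=[N-:8].COC(=O)OC[C:3]#[CH:2]>>CC[n:6]1[n:1][n:8][c:3](COC(=O)OC)[cH:2]1`

One class holds both reactions shown: taken from left to right as drawn, either one is a 1,3-dipolar cycloaddition of an azide to an alkyne.

Same in both: ethyl azide stands on the left-hand side, the chain N6, N1, N8 with the ethyl group on N6. Beside it stands a terminal alkyne with the triple bond C2-C3, a hydrogen on C2 and a methylene on C3. The right-hand side of each reaction is a single molecule with a five-membered ring of three nitrogen atoms and two carbon atoms. New on that side, in both members, are the bonds N6-C2 and N8-C3. The triple bond between C2 and C3 is gone: C2-C3 is a ring bond on the right-hand side. Nothing is split off in either member. Now the one change. In the (methoxycarbonyl)methyl member the methylene on C3 carries the (methoxycarbonyl)methyl group; in the methoxycarbonyloxy member it carries the methoxycarbonyloxy group, bound through oxygen. Either group sits further off from the atoms whose bonds change: the methylene stands between it and C3, on the left-hand side and on the right-hand side alike.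

Two reaction energies within 1.0 kcal/mol of each other are too close to call; otherwise the more negative one is named as the lower; the level B3LYP-D3(BJ)/def2-SVP and the gas phase are common to the four reaction energies; either member's reaction energy is a difference between the separate, relaxed molecules of the two sides: right-hand side less left-hand side; the structures of reactants and products were optimised once, at B3LYP-D3(BJ)/def2-SVP, and their harmonic frequencies come from that level too; in the free energies the temperature is 298.15 K and each molecule is an ideal gas at 1 atm; a product that is one molecule has less free motion than the two reactants had, and only the free energy counts that loss of entropy. The (methoxycarbonyl)methyl member has a reaction energy of -77.2 kcal/mol in electronic energy, the methoxycarbonyloxy member one of -79.8 kcal/mol: a difference of 2.6 kcal/mol, and the methoxycarbonyloxy member lies lower. In free energy the (methoxycarbonyl)methyl member shows a reaction energy of -58.5 kcal/mol, the methoxycarbonyloxy member one of -61.4 kcal/mol; the two differ by 2.9 kcal/mol, with the methoxycarbonyloxy member the lower. The difference, the methoxycarbonyloxy member's reaction energy less the (methoxycarbonyl)methyl member's, is what a formal exchange would cost or give: the methoxycarbonyloxy member's reaction forwards together with the (methoxycarbonyl)methyl member's backwards. On going from electronic energy to free energy the reaction energy of the (methoxycarbonyl)methyl member shifts by +18.7 kcal/mol, the one of the methoxycarbonyloxy member by +18.4 kcal/mol; the difference reads -2.6 kcal/mol in electronic energy and -2.9 kcal/mol in free energy and so changes by 0.3 kcal/mol. Within the class (420 counted pairs from 327 reactions), 0.4 kcal/mol is the median size of a difference's change, 18.2 kcal/mol that of a reaction energy's shift; in eight pairs out of ten the change is 0.8 kcal/mol or less; ranking is possible in electronic energy for 264 pairs: in free energy the ranking comes out the same in 225, opposite in none, too close to call in 39; this pair was itself counted. For one more pair from the class, the difference in electronic energy is kept as the estimate in free energy, with 0.8 kcal/mol either way covering eight cases out of ten; the lower member stays the lower in 225 of 264 pairs that can be ranked; for a single reaction energy the median shift is 18.2 kcal/mol, two times the difference's 0.4 kcal/mol or more; what is measured is the change of the kind of energy, not the error of the harmonic treatment. Carried over unchanged, this pair's difference would be off by 0.3 kcal/mol, within the 0.8 kcal/mol allowed; the ranking is the same both times: the methoxycarbonyloxy member lies lower in electronic energy and in free energy.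

How often such an estimate holds was counted on some computed cases of the class; for further cases it may hold less often.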